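`c1ccc([C:3](/[CH:9]=[CH:1]\[CH:2]=[CH2:4])=[CH2:6])cc1`

Student: What does swapping the phenyl group on C3 for a trifluoromethyl group do to the barrier of this ring closure?

Start with what the drawings show. The phenyl member is `c1ccc([C:3](/[CH:9]=[CH:1]\[CH:2]=[CH2:4])=[CH2:6])cc1` and the trifluoromethyl member is `FC(F)(F)[C:3](/[CH:9]=[CH:1]\[CH:2]=[CH2:4])=[CH2:6]`. Both are open chains of six carbons with two methylene ends, C4 and C6. The new bond C4-C6 forms and gives a six-membered ring, as in `[CH:1]1=[CH:2][CH2:4][CH2:6][C:3](c2ccccc2)=[CH:9]1`. The varied group stands on C3. C3 itself takes no part in the new bond, but it is the direct neighbour of C6, one of the two carbons that do.

Now the view from the structures alone. The forecaster reasoned that a group on C3 could act only through how it steadies the open triene compared with the transition state. It thought that the phenyl group would conjugate with the chain in the reactant. The forecaster expected the closing chain to twist the phenyl ring, and it reasoned that part of this conjugation would be given up on the way to the saddle point. The trifluoromethyl group was thought to act by inductive pull alone, and the forecaster argued that it would steady the cyclic array of six electrons while giving up nothing in the reactant. It also judged that this compact group would need no turning as the ring closes. The forecaster therefore expected the trifluoromethyl member to have the lower barrier, and it expected the gap to stay small since C3 is not a bonding end.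

A word on conventions: energies are given in electronic energy at ωB97M-V/def2-TZVP//B3LYP-D3(BJ)/def2-SVP in the gas phase, unless something else is named, and a barrier is counted from the reactant at its lowest located minimum. On the question of which member, the blind forecast that the trifluoromethyl member would have the lower barrier holds: the barrier in electronic energy above the reactant at its lowest located minimum at ωB97M-V/def2-TZVP//B3LYP-D3(BJ)/def2-SVP in the gas phase for the trifluoromethyl member, 25.5 kcal/mol, is lower than that for the phenyl member, 27.1 kcal/mol. From one member to the other, the barrier in electronic energy above the reactant at its lowest located minimum at ωB97M-V/def2-TZVP//B3LYP-D3(BJ)/def2-SVP in the gas phase of the phenyl member lies 1.6 kcal/mol above that of the trifluoromethyl member. The blind forecast of 1.5 kcal/mol for the gap by which the trifluoromethyl member would lie below the other, both barriers taken in electronic energy above the reactant at its lowest located minimum at ωB97M-V/def2-TZVP//B3LYP-D3(BJ)/def2-SVP in the gas phase, came out 0.1 kcal/mol too small, which counts as a hit.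

Next, look at the saddle points themselves. Here bond orders are Wiberg bond orders in the IAO basis, at B3LYP-D3(BJ)/def2-SVP. In the optimised structures the two members are about the same in the C4-C6 distance and the share of its change in bond order that C4-C6 has made, all at the transition state, and the transition state is central in both members.

Where the step ends is another matter: the reaction energy in electronic energy between the separate, relaxed molecules of the two sides at ωB97M-V/def2-TZVP//B3LYP-D3(BJ)/def2-SVP in the gas phase for the phenyl member, -22.6 kcal/mol, is higher than that for the trifluoromethyl member, -25.9 kcal/mol.

One more look, at the geometry's own level: the barrier in electronic energy above the reactant at its lowest located minimum at B3LYP-D3(BJ)/def2-SVP in the gas phase for the trifluoromethyl member, 24.0 kcal/mol, and that for the phenyl member, 24.1 kcal/mol, are about the same.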